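`O=[N+]([O-])/[CH:3]=[CH:8]/[CH:7]=[CH2:2].NC(=O)[CH:6]=[CH2:4]`

The bonds change in a ring of six atoms, C2, C7, C8, C3, C6 and C4, and the transition state has the exo shape with the four-carbon unit s-cis. The partners are `O=[N+]([O-])/[CH:3]=[CH:8]/[CH:7]=[CH2:2]`, which carries the nitro group on C3, and `NC(=O)[CH:6]=[CH2:4]`, which carries the amide group on C6. The bonds C2-C4 and C3-C6 form, and a six-membered carbocycle results, `NC(=O)[C@@H:6]1[C@@H:3]([N+](=O)[O-])[CH:8]=[CH:7][CH2:2][CH2:4]1`. C2-C7, C8-C3 and C4-C6 each drop to a single bond, while C7-C8 rises to a double bond. In the product the nitro-bearing carbon and the amide-bearing carbon are neighbours.

There is one saddle point, yet several questions can be put to it. How high is it in each kind of energy? From which starting point is the height counted, and how far apart do the starting points lie?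

A convention comes before any value: the level is ωB97M-V/def2-TZVP//B3LYP-D3(BJ)/def2-SVP in the gas phase and the energies are given in electronic energy, unless something else is named; a barrier is counted from the separated molecules. With this convention the calculation finds a barrier in electronic energy above the separated molecules at ωB97M-V/def2-TZVP//B3LYP-D3(BJ)/def2-SVP in the gas phase that comes to 15.2 kcal/mol.

The kinds of energy are then taken in turn, with the zero kept at the separated molecules. With the vibrational ground level included, the same saddle point has a barrier in electronic energy with zero-point energy above the separated molecules at ωB97M-V/def2-TZVP//B3LYP-D3(BJ)/def2-SVP in the gas phase that comes to 17.5 kcal/mol. The thermal step leads to a barrier in enthalpy above the separated molecules at ωB97M-V/def2-TZVP//B3LYP-D3(BJ)/def2-SVP in the gas phase that comes to 16.4 kcal/mol. Next in the series stands a barrier in free energy (harmonic, 1 atm) above the separated molecules at ωB97M-V/def2-TZVP//B3LYP-D3(BJ)/def2-SVP in the gas phase that comes to 30.9 kcal/mol. What does the handling of the soft vibrations do to this value? The computed answer is a barrier in free energy (low modes after Grimme, 1 atm) above the separated molecules at ωB97M-V/def2-TZVP//B3LYP-D3(BJ)/def2-SVP in the gas phase that comes to 31.6 kcal/mol.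

A free energy also depends on its standard state. For dissolved species the standard state is a fixed reference concentration of one mole per litre for every solute, whereas for a gas it is a fixed reference pressure. Referred to that concentration, the harmonic treatment yields a barrier in free energy (harmonic, 1 M) above the separated molecules at ωB97M-V/def2-TZVP//B3LYP-D3(BJ)/def2-SVP in the gas phase that comes to 29.0 kcal/mol. The other treatment of the soft vibrations gives a barrier in free energy (low modes after Grimme, 1 M) above the separated molecules at ωB97M-V/def2-TZVP//B3LYP-D3(BJ)/def2-SVP in the gas phase that comes to 29.7 kcal/mol.

The remaining question is the starting point. The two molecules form a complex ahead of the saddle point, and this complex is a second possible zero. Counting from it, the optimised structures lead to a barrier in electronic energy above the complex of the two partners at ωB97M-V/def2-TZVP//B3LYP-D3(BJ)/def2-SVP in the gas phase that comes to 20.5 kcal/mol. The free-energy counterpart from this zero is a barrier in free energy (harmonic, 1 atm) above the complex of the two partners at ωB97M-V/def2-TZVP//B3LYP-D3(BJ)/def2-SVP in the gas phase that comes to 24.0 kcal/mol. As for the distance between the two zeros at the level of the geometries, counted from the complex of the two partners the barrier in electronic energy at B3LYP-D3(BJ)/def2-SVP in the gas phase is 8.8 kcal/mol higher than counted from the separated molecules. One caution: in a basis of this size each partner borrows the other's basis functions once the two are close, which lowers the complex and the transition state by a few kcal/mol against the separated molecules (basis-set superposition).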